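The first thought on seeing `C/[N:8]=[CH:4]/[CH:6]=[CH:5]\[O:1][C:9](=O)c1ccc(C#N)cc1>>C[N:8](/[CH:4]=[CH:6]\[CH:5]=[O:1])[C:9](=O)c1ccc(C#N)cc1` is of one open chain with a nitrogen at one end and an acyl group on the oxygen at the other end. As drawn, from left to right, this step is a 1,5-shift of an acyl group from oxygen to nitrogen.

Reading the left side atom by atom, N8 carries a methyl group and is double-bonded to C4. C4 is joined to C6, C6 is double-bonded to C5, and C5 is joined to O1. O1 holds C9, the carbonyl carbon of the acyl group, and C9 carries a benzene ring with a cyano group in the para position. On the right side C9 sits on N8, so the ester has become an amide and the far end of the chain has become an aldehyde. N8-C9 forms and O1-C9 breaks. The chain answers by moving its double bonds: N8-C4 drops to a single bond, C4-C6 rises to a double bond, C6-C5 drops to a single bond and C5-O1 rises to a double bond.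

The forecaster pictured the imine nitrogen reaching the ester carbon within the one molecule. It reasoned that the cis geometry of the chain would bring the nitrogen lone pair close to C9. The forecaster expected the nitrogen to attack while the oxygen left, with the double bonds of the chain shifting in the same move. The groups were expected to help. The cyano group should draw electron density from C9 and make that carbon a readier target for the nitrogen lone pair. That group should also ease the negative charge expected on O1 as the oxygen departs. The methyl group on N8 should keep the nitrogen reasonably nucleophilic. The forecaster judged the driving force strong, since an amide and a conjugated aldehyde should be more stable than an imine and an enol ester. The forecaster reasoned that the orbital demands would be mild and that the barrier would be kept down. The forecaster guessed a figure for the barrier from that reasoning. The forecaster expected the forming N8-C9 and the breaking O1-C9 to have similar lengths at the saddle point. The forecaster reasoned that the transition state would be central in geometry.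

The calculation now takes over. The level is ωB97M-V/def2-TZVP//B3LYP-D3(BJ)/def2-SVP in the gas phase and the energies are given in electronic energy, unless something else is named; a barrier is counted from the reactant at its lowest located minimum. The step costs a barrier of 12.9 kcal/mol in electronic energy above the reactant at its lowest located minimum at ωB97M-V/def2-TZVP//B3LYP-D3(BJ)/def2-SVP in the gas phase. The blind forecast of 22.0 kcal/mol for the barrier in electronic energy above the reactant at its lowest located minimum at ωB97M-V/def2-TZVP//B3LYP-D3(BJ)/def2-SVP in the gas phase came out 9.1 kcal/mol too high. The balance of the step is a -3.2 kcal/mol reaction energy in electronic energy between the separate, relaxed molecules of the two sides at ωB97M-V/def2-TZVP//B3LYP-D3(BJ)/def2-SVP in the gas phase.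

The geometry comes next, beginning with the bond that has to break. This bond starts from an O1-C9 distance of 1.38 Å at the reactant end of the path and stands at an O1-C9 distance of 1.53 Å at the transition state. The forecast of 1.85 Å for O1-C9 came out 0.32 Å too long. For the new bond the target is an N8-C9 distance of 1.42 Å at the product end of the path, and the saddle point has an N8-C9 distance of 1.84 Å at the transition state. The forecast of 1.85 Å for N8-C9 came out 0.01 Å too long, which counts as a hit.

The charges are IAO charges and the bond orders are of Wiberg's kind, in the IAO basis, at B3LYP-D3(BJ)/def2-SVP. Along the chain, the two bonds bound for double-bond status show a bond order of 1.22 for C4-C6 at the transition state and a bond order of 1.23 for C5-O1. The two bonds drawn double in the reactant show a bond order of 1.66 for N8-C4 and a bond order of 1.58 for C6-C5.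

Charges at three atoms can be followed along the path. The nitrogen pair reads as N8 with a charge of -0.27 e at the reactant end of the path and N8 with a charge of -0.17 e at the transition state. At the acyl carbon the calculation has C9 with a charge of 0.53 e at the reactant end of the path and C9 with a charge of 0.50 e at the transition state. The oxygen shows O1 with a charge of -0.32 e at the reactant end of the path and O1 with a charge of -0.34 e at the transition state.

How far have the two main bonds come? The saddle point carries a bond order of 0.47 for N8-C9 and a bond order of 0.71 for O1-C9. N8-C9 has made 44% of its change in bond order, and O1-C9 has made 28% of its change in bond order. On average the two forming and breaking bonds stand at 36% of their change in bond order, with a synchronicity of 0.78 at the transition state. The blind forecast that the transition state would be central does not hold: the saddle point is early.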